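How much does the barrier of this step depend on the level of theory?

Start with the drawing, because the answer belongs to these molecules: `c1csc(/[CH:4]=[CH:2]/[CH:1]=[CH2:9])c1.C[C:6]#[C:3]C#N>>C[C:6]1=[C:3](C#N)[C@H:4](c2cccs2)[CH:2]=[CH:1][CH2:9]1`. On the alkyne, C3 carries the cyano group and C6 carries a methyl group. On the other molecule, a chain of four carbons runs C4, C2, C1, C9. C4 carries the thiophene ring, C2 and C1 each carry one hydrogen, and C9 is a methylene end. Two bonds form, C9-C6 and C4-C3, and the product holds a ring of six carbon atoms. In that ring, C1-C2 rises to a double bond. C9-C1 drops to a single bond, and so does C2-C4. C6-C3 is drawn triple on the left and double on the right. The cyano group, the methyl group and the thiophene ring all stay on the atoms that carried them.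

The step drawn here, read from left to right, is a Diels-Alder reaction with an alkyne as the dienophile.

At the saddle point, the reacting atoms form a ring of six atoms. That saddle point and the minima on both sides were optimised at B3LYP-D3(BJ)/def2-SVP. Every other level here is a single point on those structures. So there are three things to ask. Which way does the barrier shift at each of the other levels, and by how much? How high is the barrier at each level? And what is the reaction energy at each one?

What follows is electronic energy at B3LYP-D3(BJ)/def2-SVP in the gas phase, with each barrier counted from the separated molecules, wherever nothing else is named.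

Take the shifts in turn, beginning with the pair of levels that share a functional and differ in basis set. In the calculation, going from B3LYP-D3(BJ)/def2-SVP to M06-2X/6-311+G(d,p)//B3LYP-D3(BJ)/def2-SVP, in electronic energy in the gas phase, raises the barrier, counted from the separated molecules, by 6.0 kcal/mol. For the second basis set of that pair, going from B3LYP-D3(BJ)/def2-SVP to M06-2X/def2-TZVP//B3LYP-D3(BJ)/def2-SVP, in electronic energy in the gas phase, raises the barrier, counted from the separated molecules, by 7.7 kcal/mol. Next comes another functional, and here going from B3LYP-D3(BJ)/def2-SVP to PBE0-D3(BJ)/def2-TZVP//B3LYP-D3(BJ)/def2-SVP, in electronic energy in the gas phase, raises the barrier, counted from the separated molecules, by 1.2 kcal/mol. Two levels remain. For the first of them, going from B3LYP-D3(BJ)/def2-SVP to ωB97M-V/def2-TZVP//B3LYP-D3(BJ)/def2-SVP, in electronic energy in the gas phase, raises the barrier, counted from the separated molecules, by 8.5 kcal/mol. For the second, going from B3LYP-D3(BJ)/def2-SVP to ωB97X-D/6-311+G(d,p)//B3LYP-D3(BJ)/def2-SVP, in electronic energy in the gas phase, raises the barrier, counted from the separated molecules, by 7.0 kcal/mol.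

Now for the barriers themselves, taken in the same order of levels. With the saddle point and the minima on both sides kept as optimised at B3LYP-D3(BJ)/def2-SVP, the barrier in electronic energy above the separated molecules in the gas phase comes to 14.2 kcal/mol at B3LYP-D3(BJ)/def2-SVP, 20.2 kcal/mol at M06-2X/6-311+G(d,p), 21.9 kcal/mol at M06-2X/def2-TZVP, 15.4 kcal/mol at PBE0-D3(BJ)/def2-TZVP, 22.7 kcal/mol at ωB97M-V/def2-TZVP and 21.2 kcal/mol at ωB97X-D/6-311+G(d,p).

The reaction energy is the remaining question, and the same six levels answer it. Where the geometry was optimised, the calculation gives a -55.9 kcal/mol reaction energy at B3LYP-D3(BJ)/def2-SVP in the gas phase, in electronic energy, between the separate, relaxed molecules of the two sides. The pair that shares a functional brings a -57.2 kcal/mol reaction energy at M06-2X/6-311+G(d,p)//B3LYP-D3(BJ)/def2-SVP in the gas phase, in electronic energy, between the separate, relaxed molecules of the two sides, and then a -54.8 kcal/mol reaction energy at M06-2X/def2-TZVP//B3LYP-D3(BJ)/def2-SVP in the gas phase, in electronic energy, between the separate, relaxed molecules of the two sides. The next entry is a -61.0 kcal/mol reaction energy at PBE0-D3(BJ)/def2-TZVP//B3LYP-D3(BJ)/def2-SVP in the gas phase, in electronic energy, between the separate, relaxed molecules of the two sides. After it stands a -59.9 kcal/mol reaction energy at ωB97M-V/def2-TZVP//B3LYP-D3(BJ)/def2-SVP in the gas phase, in electronic energy, between the separate, relaxed molecules of the two sides. The list closes with a -59.9 kcal/mol reaction energy at ωB97X-D/6-311+G(d,p)//B3LYP-D3(BJ)/def2-SVP in the gas phase, in electronic energy, between the separate, relaxed molecules of the two sides.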